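The forecaster could see the two structures, the bonds that change, the level and the medium; it could see no number from the calculation. The step as drawn is `C/[N+:3]([CH2-:7])=[CH:2]\C.c1ccc(C[C:8]#[CH:9])nc1>>C[N:3]1[CH2:7][C:8](Cc2ccccn2)=[CH:9][C@@H:2]1C`. The step drawn here, read from left to right, is a 1,3-dipolar cycloaddition of an azomethine ylide to an alkyne. Partner A is `[CH2-:7]/[N+:3](C)=[CH:2]/C`, which bears C2, N3 and C7, and partner B is `[CH:9]#[C:8]Cc1ccccn1`, which bears C8 and C9. Read as a bench chemist reads a scheme, partner A has a methyl group on N3 and a methyl group on C2, and C7 is a bare methylene end. Partner B is a terminal alkyne, and a methylene group links C8 to the pyridine ring. Two bonds form, C2-C9 and C7-C8, and they close a ring of five atoms: N3, C2, C9, C8 and C7. In the product C2-N3 drops to a single bond, the triple bond between C8 and C9 has become a double bond, and the pyridylmethyl arm stays on C8.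

The forecaster reasoned that nothing on partner A would withdraw electrons. It expected the occupied frontier orbital of partner A to lie high. The forecaster judged that partner B would offer no good acceptor orbital. It thought the pyridine ring could exert only a mild pull through the saturated carbon. The forecaster argued that bending an alkyne would cost somewhat more than bending an alkene. It concluded that the barrier would stand a little above the lowest values for such ylides with simple alkenes.

The forecaster pictured an early transition state, with both new bonds still long at the saddle. The forecaster reasoned that C9 would carry the larger coefficient in the accepting orbital and that C2-C9 would be the shorter of the two forming bonds. It thought C8 would be a poorer acceptor site and that C7-C8 would stay the longer one.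

Three questions stand open at this point: how high the saddle is, how long the two forming bonds are there, and where the saddle lies on the path.

Along the path the bonds change in one stage. In the calculation the saddle point has a single imaginary frequency of 250i cm-1, and the five reacting atoms form a ring there. For the height of that saddle, unless something else is named, barriers are counted from the complex of the two partners and given in electronic energy, in the gas phase, at ωB97M-V/def2-TZVP//B3LYP-D3(BJ)/def2-SVP. On the geometries optimised at B3LYP-D3(BJ)/def2-SVP, the saddle point's and those of the minima on both sides, the barrier in electronic energy above the complex of the two partners in the gas phase comes to 2.3 kcal/mol at B3LYP-D3(BJ)/def2-SVP, 4.0 kcal/mol at M06-2X/def2-TZVP, 1.8 kcal/mol at PBE0-D3(BJ)/def2-TZVP, 3.9 kcal/mol at ωB97X-D/6-311+G(d,p) and 3.2 kcal/mol at ωB97M-V/def2-TZVP. The blind forecast of 13.0 kcal/mol for the barrier in electronic energy above the complex of the two partners at ωB97M-V/def2-TZVP//B3LYP-D3(BJ)/def2-SVP in the gas phase was 9.8 kcal/mol too high. Beyond the saddle comes a reaction energy of -82.4 kcal/mol at ωB97M-V/def2-TZVP//B3LYP-D3(BJ)/def2-SVP in the gas phase, in electronic energy, between the minima at the two ends of the path.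

Getting the partners into their saddle shapes has a price: the electronic distortion energy of partner B at B3LYP-D3(BJ)/def2-SVP in the gas phase, 5.5 kcal/mol, is larger than that of partner A, 3.5 kcal/mol. Set beside those figures stands an electronic interaction energy of -13.0 kcal/mol between the two distorted partners at the transition state at B3LYP-D3(BJ)/def2-SVP in the gas phase. Among the frontier orbitals of the two partners, the gap from the HOMO of partner B to the LUMO of partner A at B3LYP-D3(BJ)/def2-SVP, 7.1 eV, is larger than the gap from the HOMO of partner A to the LUMO of partner B at B3LYP-D3(BJ)/def2-SVP, 3.0 eV.

Now the new ring bonds, one at a time. The optimised saddle has a C2-C9 distance of 2.55 Å at the transition state. The forecast of 2.28 Å for C2-C9 was 0.27 Å too short. The other forming bond shows a C7-C8 distance of 2.57 Å. The forecast of 2.38 Å for C7-C8 was 0.19 Å too short. The closed ring has a C2-C9 distance of 1.52 Å at the product end of the path and a C7-C8 distance of 1.52 Å.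

For the electrons, a word on the yardsticks: the charges are IAO charges and the bond orders are of Wiberg's kind, in the IAO basis, at B3LYP-D3(BJ)/def2-SVP. On charge, partner A has given up 0.13 e of charge at the transition state, and partner B has taken up 0.13 e of charge at the transition state. The forming bonds appear as C2-C9 with a bond order of 0.17 at the transition state and C7-C8 with a bond order of 0.17. Inside partner A the calculation has C2-N3 with a bond order of 1.35 and C7-N3 with a bond order of 1.33, and inside partner B it has C9-C8 with a bond order of 2.68. Measured along the path, the two forming bonds have made 16% of their change in bond order on average. The pair shows a synchronicity of 1.00 at the transition state. As to where the saddle lies on the path, the blind forecast that the transition state would be early holds: this is an early transition state.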